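Notes to self on `O[CH:2]=[O:8].C/[N:3]=[N:4]/N>>C[N:3]1[N:4](N)[O:8][CH:2]1O`, starting from what the drawings show. The acid `[O:8]=[CH:2]O` has a carbonyl made of C2 and O8; C2 also carries a hydroxyl group and one hydrogen. The partner `C/[N:3]=[N:4]/N` has a nitrogen-nitrogen double bond made of N3 and N4. N3 bears the methyl group, N4 bears the terminal amino group. In the product `C[N:3]1[CH:2](O)[O:8][N:4]1N` these four atoms sit in one ring, still with the methyl group on N3, the amino group on N4 and the hydroxyl group on C2.

Bond bookkeeping from the drawings: N3-C2 forms and N4-O8 forms. C2-O8 drops to a single bond, and N4-N3 drops to a single bond. At the transition state the reacting atoms form a ring of four atoms.

What would one expect with no numbers at hand? The forecaster reasoned that a direct union of two double bonds should be orbitally disfavoured, so that the path would be uneven and polar. It reasoned that N3 should be the nucleophilic end and that C2 should be the natural acceptor. The forecaster pictured addition of N3 to C2 as the opening event, with negative charge expected on O8 and positive charge expected on the nitrogen pair. Ring closure of O8 onto N4 was expected only afterwards, so the forecaster pictured two stages through a single transition state. The forecaster thought the transition state should come late, since the second bond would be the tardy one. The barrier was expected to be high, because strong double bonds would be given up for a small ring containing adjacent heteroatoms, with nothing in the gas phase to support separated charge.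

Now the calculation. Conventions once: what follows is electronic energy at B3LYP-D3(BJ)/def2-SVP in the gas phase wherever nothing else is named, with each barrier counted from the complex of the two partners; bond orders are Wiberg bond orders in the IAO basis.

The place to look is the top of the climb, at the two new contacts of the ring: 58% into the stretch of the path in which the bonds change, the electronic energy at B3LYP-D3(BJ)/def2-SVP in the gas phase stands at 67.7 kcal/mol above the complex of the two partners; N3-C2 is 1.57 Å long (bond order 0.77), N4-O8 is 2.07 Å long (0.33). The height there is a barrier in electronic energy above the complex of the two partners at B3LYP-D3(BJ)/def2-SVP in the gas phase that comes to 67.7 kcal/mol. Single points on the same geometry give a barrier in electronic energy above the complex of the two partners at ωB97M-V/def2-TZVP//B3LYP-D3(BJ)/def2-SVP in the gas phase that comes to 67.6 kcal/mol. On the height, the blind forecast of 38.0 kcal/mol for the barrier in electronic energy above the complex of the two partners at B3LYP-D3(BJ)/def2-SVP in the gas phase was 29.7 kcal/mol too low.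

Where on the path does this saddle point sit? The blind forecast that the transition state would be late does not hold: judged by how far the bond changes have come, the transition state is central.

Next thing to check is whether the ring is closed at the product end of the stretch, again through the same two contacts: 98% into the stretch of the path in which the bonds change, the electronic energy at B3LYP-D3(BJ)/def2-SVP in the gas phase stands at 61.1 kcal/mol above the complex of the two partners; N3-C2 is 1.48 Å long (bond order 0.92), N4-O8 is 1.63 Å long (0.76).

Concerning the profile of the bond changes, the blind forecast that the path would run in two stages does not hold: along the path the bonds change in one stage. As to the sequence of the two new bonds, the forecast that N3-C2 would change before N4-O8 along the path has the numbers leaning in its favour: they put N3-C2 ahead, though not by enough on every measure for a firm call.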